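What the forecaster could see was the drawing: the structures, the bonds that change, the level and the medium. It saw no number from the calculation. The reaction as drawn is `CC(=O)[CH:4]=[N+:5]=[N-:2].C[C:1]#[C:8]c1cccnc1>>CC(=O)[C@@H:4]1[N:5]=[N:2][C:1](C)=[C:8]1c1cccnc1`. The step drawn here, read from left to right, is a 1,3-dipolar cycloaddition of a diazo compound to an alkyne. Partner A is `CC(=O)[CH:4]=[N+:5]=[N-:2]`, which bears N2, C4 and N5, and partner B is `C[C:1]#[C:8]c1cccnc1`, which bears C1 and C8.

Reading the drawing from left to right, C4 carries the acetyl group and a hydrogen and is joined to N5, and N5 is joined to N2 at the end of the chain. In partner B the triple bond runs between C1, which bears a methyl group, and C8, which bears a pyridine ring. Two bonds form, C4-C8 and N2-C1, and they close a ring of five atoms: C4, N5, N2, C1 and C8. In that ring C4-N5 drops to a single bond, and C8-C1 drops from a triple to a double bond.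

The forecaster reasoned that the acetyl group would pull electron density away from C4. It reasoned that partner A would act through its filled orbital on the empty orbital of the alkyne. The forecaster thought the pyridine ring would make the alkyne a reasonable acceptor. The forecaster pictured both new bonds forming at once, with C4-C8 developing more than N2-C1. The forecaster concluded that C4-C8 should be the shorter bond at the transition state and that N2-C1 should be the longer one. The forecaster argued that the alkyne losing its straight shape would raise the barrier. The forecaster assumed the acetyl group on C4 would raise it too. It thought the methyl group and the ring on the triple bond would add a cost of their own. The forecaster inferred a barrier from these costs. The forecaster concluded that a strongly exothermic step with such a barrier should have an early transition state.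

Now the calculation. For the height of the climb, unless something else is named, an energy here is an electronic energy at ωB97M-V/def2-TZVP on geometries from B3LYP-D3(BJ)/def2-SVP in the gas phase and a barrier is counted from the separated molecules. Keeping the structures of the saddle point and of the minima on both sides as B3LYP-D3(BJ)/def2-SVP gave them, the barrier in electronic energy above the separated molecules in the gas phase is 16.7 kcal/mol at B3LYP-D3(BJ)/def2-SVP, 24.9 kcal/mol at B3LYP/6-31G(d), 16.3 kcal/mol at PBE0-D3(BJ)/def2-SVP, 23.5 kcal/mol at ωB97X-D/def2-TZVP and 20.7 kcal/mol at ωB97M-V/def2-TZVP. The blind forecast of 18.5 kcal/mol for the barrier in electronic energy above the separated molecules at ωB97M-V/def2-TZVP//B3LYP-D3(BJ)/def2-SVP in the gas phase lies 2.2 kcal/mol under the calculated value. From the two molecules to the ring, the calculation gives a reaction energy of -48.5 kcal/mol at ωB97M-V/def2-TZVP//B3LYP-D3(BJ)/def2-SVP in the gas phase, in electronic energy, between the separate, relaxed molecules of the two sides.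

Next comes the geometry of the saddle point, which has a single imaginary frequency of 450i cm-1. The bond from C4 to C8 comes out with a C4-C8 distance of 2.31 Å at the transition state. The forecast of 2.22 Å for C4-C8 is 0.09 Å shorter than the calculated value and counts as a hit. On the other side of the ring, the optimised structure has an N2-C1 distance of 2.14 Å. The forecast of 2.50 Å for N2-C1 is 0.36 Å longer than the calculated value. The guess that C4-C8 would be the shorter of the two forming bonds does not hold. For scale, the product has a C4-C8 distance of 1.51 Å at the product end of the path and an N2-C1 distance of 1.42 Å. C4-C8 makes up 52% of the stretching of the two forming bonds in the imaginary mode, and N2-C1 makes up 48% of the stretching of the two forming bonds in the imaginary mode. Along the path the bonds change in one stage.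

For the bonding, by bond order is meant the Wiberg bond order in the IAO basis, by charge the IAO charge, at B3LYP-D3(BJ)/def2-SVP. Between the partners, partner A has given up 0.03 e of charge at the transition state, and partner B has taken up 0.03 e of charge at the transition state. Among the bonds already present, the calculation shows a C4-N5 bond order of 1.26 at the transition state, a C8-C1 bond order of 2.39 and an N5-N2 bond order of 2.25. For the new bonds, the bond order of C4-C8 at the transition state, 0.27, is smaller than that of N2-C1, 0.33. By this measure, the guess that C4-C8 would develop more than N2-C1 does not hold. C4-C8 has covered 27% of the way to its product bond order at the transition state, and N2-C1 has covered 30% of the way to its product bond order. On average the two forming bonds stand at 28% of their change in bond order. The blind forecast that the transition state would be early holds: the saddle point is early.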